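Two bonds have to be made in `[N-:4]=[N+:1]=[O:8].C[C:3](C)=[CH:9]C1OCCO1>>C[C:3]1(C)[N:4]=[N:1][O:8][C@@H:9]1C1OCCO1`: O8-C9 and N4-C3. In the drawing, C9-C3 drops to a single bond, and O8-N1 drops to a single bond as well. C3 bears two methyl groups. C9 bears one hydrogen and a five-membered ring with two oxygens, and that ring stays intact as a substituent. N1, the central nitrogen, stays bonded to both N4 and O8. The new ring of the product holds five atoms: C3, N4, N1, O8 and C9.

As drawn, from left to right, this step is a 1,3-dipolar cycloaddition of nitrous oxide to an alkene.

The saddle point was optimised at B3LYP-D3(BJ)/def2-SVP in gas phase, and so were the minima on both sides. At the saddle point the reacting atoms form a ring of five atoms. Every other level named below is a single point on those geometries. How high does the saddle point lie above the two separated molecules? How far does that number differ from level to level, and what becomes of the reaction energy?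

Unless something else is named, barriers are counted from the separated molecules and given in electronic energy, in the gas phase, at B3LYP-D3(BJ)/def2-SVP. The level of the geometries serves as the reference for every shift below. For this step the calculation finds a barrier of 22.2 kcal/mol at B3LYP-D3(BJ)/def2-SVP in the gas phase, in electronic energy, above the separated molecules. Beside it stands a -11.6 kcal/mol reaction energy at B3LYP-D3(BJ)/def2-SVP in the gas phase, in electronic energy, between the separate, relaxed molecules of the two sides.

The first single point keeps the functional and the basis set of the reference and leaves off the dispersion term. What does the saddle point come to there? The step now has a barrier of 29.6 kcal/mol at B3LYP/def2-SVP//B3LYP-D3(BJ)/def2-SVP in the gas phase, in electronic energy, above the separated molecules. Between its two sides lies a -4.7 kcal/mol reaction energy at B3LYP/def2-SVP//B3LYP-D3(BJ)/def2-SVP in the gas phase, in electronic energy, between the separate, relaxed molecules of the two sides. With B3LYP-D3(BJ)/def2-SVP as the reference, B3LYP/def2-SVP//B3LYP-D3(BJ)/def2-SVP gives a barrier, counted from the separated molecules, that is 7.4 kcal/mol higher, in electronic energy in the gas phase.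

A second functional on the same basis set comes next. Here the step has a barrier of 27.2 kcal/mol at ωB97X-D/def2-SVP//B3LYP-D3(BJ)/def2-SVP in the gas phase, in electronic energy, above the separated molecules. The two sides are separated by a -15.9 kcal/mol reaction energy at ωB97X-D/def2-SVP//B3LYP-D3(BJ)/def2-SVP in the gas phase, in electronic energy, between the separate, relaxed molecules of the two sides. With B3LYP-D3(BJ)/def2-SVP as the reference, ωB97X-D/def2-SVP//B3LYP-D3(BJ)/def2-SVP gives a barrier, counted from the separated molecules, that is 5.0 kcal/mol higher, in electronic energy in the gas phase.

Two levels remain, and each leaves the basis set of the reference. The first of them pairs a third functional with a basis set of its own. The saddle point now stands at a barrier of 27.9 kcal/mol at PBE0-D3(BJ)/def2-TZVP//B3LYP-D3(BJ)/def2-SVP in the gas phase, in electronic energy, above the separated molecules. The two sides carry a -11.8 kcal/mol reaction energy at PBE0-D3(BJ)/def2-TZVP//B3LYP-D3(BJ)/def2-SVP in the gas phase, in electronic energy, between the separate, relaxed molecules of the two sides. With B3LYP-D3(BJ)/def2-SVP as the reference, PBE0-D3(BJ)/def2-TZVP//B3LYP-D3(BJ)/def2-SVP gives a barrier, counted from the separated molecules, that is 5.7 kcal/mol higher, in electronic energy in the gas phase.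

The last pairs a fourth functional with a further basis set. On the same geometries the step has a barrier of 25.0 kcal/mol at M06-2X/6-31G(d)//B3LYP-D3(BJ)/def2-SVP in the gas phase, in electronic energy, above the separated molecules. Its two sides carry a -22.6 kcal/mol reaction energy at M06-2X/6-31G(d)//B3LYP-D3(BJ)/def2-SVP in the gas phase, in electronic energy, between the separate, relaxed molecules of the two sides. With B3LYP-D3(BJ)/def2-SVP as the reference, M06-2X/6-31G(d)//B3LYP-D3(BJ)/def2-SVP gives a barrier, counted from the separated molecules, that is 2.8 kcal/mol higher, in electronic energy in the gas phase.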